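A: In `N#C[C:8](=[S:4])[O:3][c:2]1ccccc1>>N#C[C:8]([S:4][c:2]1ccccc1)=[O:3]`, C2-S4 forms and C2-O3 breaks. As drawn, from left to right, this step is a 1,3 shift of an aryl group from oxygen to sulfur in O-aryl thiono compounds.

B: Which other bonds change in the drawing?

A: O3-C8 rises to a double bond, and C8-S4 drops to a single bond. C8 also carries the cyano group, and C2 is a ring carbon of the phenyl group.

B: So C2 has to travel from O3 to S4 while C8 stays bonded to both. Does the path pass through an intermediate, or through one saddle point?

A: The path has a single stage, and the saddle point has a single imaginary frequency of 565i cm-1.

B: How long are the two bonds to C2 there?

A: The optimised structure has 2.35 Å for C2-S4 and 1.93 Å for C2-O3 at the transition state. The ends of the path have C2-O3 measuring 1.40 Å at the reactant end of the path and C2-S4 measuring 1.79 Å at the product end of the path. For the bonding and the charges, the bond orders are of Wiberg's kind, in the IAO basis and the charges are IAO charges, at B3LYP-D3(BJ)/def2-SVP.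

B: How far has each bond come in bond order?

A: C2-S4 stands at 49% of its change in bond order at the transition state, and C2-O3 stands at 58% of its change in bond order. The two forming and breaking bonds have made 54% of their change in bond order on average, with a synchronicity of 0.92 at the transition state. This is a central transition state.

B: And the two bonds at C8, which change in the drawing?

A: At the transition state the calculation finds a bond order of 1.47 for O3-C8 at the transition state and a bond order of 1.39 for C8-S4.

B: Which of the two heteroatoms gains electrons as the aryl group passes between them?

A: O3 shows a charge of -0.26 e on O3 at the reactant end of the path and a charge of -0.34 e on O3 at the transition state. S4 shows a charge of -0.03 e on S4 at the reactant end of the path and a charge of 0.03 e on S4 at the transition state.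

B: What moves in the imaginary mode?

A: Of the stretching of the two forming and breaking bonds in the imaginary mode, C2-O3 makes up 73%.

B: How high is the climb to this saddle point, and where does the step end?

A: For the energies, energies are given in free energy (low modes after Grimme, 1 M) at ωB97M-V/def2-TZVP//B3LYP-D3(BJ)/def2-SVP in the gas phase and a barrier is counted from the minimum at the reactant end of the path, unless something else is named. The calculation gives a barrier of 44.0 kcal/mol at ωB97M-V/def2-TZVP//B3LYP-D3(BJ)/def2-SVP in the gas phase, in free energy (low modes after Grimme, 1 M), above the minimum at the reactant end of the path. The step ends with a reaction energy of -11.8 kcal/mol at ωB97M-V/def2-TZVP//B3LYP-D3(BJ)/def2-SVP in the gas phase, in free energy (low modes after Grimme, 1 M), between the minima at the two ends of the path.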